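`C[C:10](=[O:3])[C:2](C(F)(F)F)=[C:7]=[O:1].[CH:5]#[CH:8]>>C[c:10]1[o:3][cH:5][cH:8][c:7](=[O:1])[c:2]1C(F)(F)F`

`COC(OC)[C:2](=[C:7]=[O:1])[C:10](C)=[O:3].[CH:5]#[CH:8]>>COC(OC)[c:2]1[c:7](=[O:1])[cH:8][cH:5][o:3][c:10]1C`

The pair shown is made of two reactions of a single class: from left to right as drawn, a [4+2] cycloaddition of an alpha-oxoketene with an alkyne to a 4H-pyran-4-one each time.

One group separates the two reactions: a trifluoromethyl group in the trifluoromethyl member, a dimethoxymethyl group in the dimethoxymethyl member. On the left-hand side of each stand two molecules. One is the open-chain alpha-oxoketene, with C2 double-bonded to C7, C7 double-bonded to O1, and C2 also joined to the ketone carbon C10, which is double-bonded to O3. The other is the alkyne, with C5 and C8 joined by a triple bond. On the right-hand side stands one molecule, a six-membered ring running O3, C5, C8, C7, C2, C10, with O1 as the ketone oxygen on C7. Two bonds form, O3-C5 and C7-C8, and they close the ring. None of the drawn bonds breaks outright. O3-C10 drops to a single bond, C2-C7 drops to a single bond, C10-C2 rises to a double bond, and C5-C8 goes from a triple to a double bond. The changed group sits on C2 on both sides. C2 forms neither new bond, but its bonds to C7 and C10 change order, and it stands next to C7, an end of the C7-C8 bond.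

What is compared throughout is the reaction energy at B3LYP-D3(BJ)/def2-SVP in the gas phase; two reaction energies within 1.0 kcal/mol of each other are too close to call; otherwise the more negative one is named as the lower; for both members the reaction energy is taken between the separate, relaxed molecules of the two sides, right-hand side less left-hand side; the structures of reactants and products were optimised once, at B3LYP-D3(BJ)/def2-SVP, and their harmonic frequencies come from that level too; in the zero-point-corrected energy each molecule's electronic energy is raised by the zero-point energy of its harmonic vibrations.

The trifluoromethyl member's reaction energy in electronic energy amounts to -63.4 kcal/mol, the dimethoxymethyl member's to -64.9 kcal/mol: a difference of 1.5 kcal/mol, and the dimethoxymethyl member lies lower.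

For the reaction energy in the zero-point-corrected energy the calculation returns -57.3 kcal/mol for the trifluoromethyl member and -59.0 kcal/mol for the dimethoxymethyl member; the dimethoxymethyl member's reaction energy is the lower of the two, by 1.7 kcal/mol.

Run the dimethoxymethyl member's reaction forwards and the trifluoromethyl member's backwards, on paper: the energy of that exchange is the dimethoxymethyl member's reaction energy less the trifluoromethyl member's.

As the kind of energy changes, the trifluoromethyl member's reaction energy shifts by +6.1 kcal/mol, the dimethoxymethyl member's by +5.9 kcal/mol; that takes the difference from -1.5 kcal/mol to -1.7 kcal/mol: a change of 0.2 kcal/mol.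

For this class the count runs over 333 pairs, which draw on 229 reactions: 0.1 kcal/mol is the median size of a difference's change, 5.6 kcal/mol that of a reaction energy's shift; in eight pairs out of ten the change is 0.3 kcal/mol or less; a lower member is named in electronic energy in 217 pairs; in the zero-point-corrected energy that member stays lower in 214, gives way in none, and the call is too close in 3; that count includes this pair.

If the pair is a new one of this class, no correction is applied: the difference in electronic energy is taken over in the zero-point-corrected energy, and eight times out of ten that misses by 0.3 kcal/mol or less; the ranking is kept in 214 of 217 ranked pairs; for a single reaction energy the median shift is 5.6 kcal/mol, two times the difference's 0.1 kcal/mol or more; the accuracy of the harmonic treatment is not what these counts test.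

This pair's own difference changes by 0.2 kcal/mol between the two settings, within the rule's 0.3 kcal/mol; the ranking is the same both times: the dimethoxymethyl member lies lower in electronic energy and in the zero-point-corrected energy.

How often such an estimate holds was counted on some computed cases of the class; for further cases it may hold less often.

B3LYP-D3(BJ)/def2-SVP puts the electronic reaction energies too low: on the same geometries ωB97M-V/def2-TZVP gives -56.4 kcal/mol for the trifluoromethyl member and -58.0 kcal/mol for the dimethoxymethyl member.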